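Notes to self, starting from the drawing. In `CC(=O)[C:4]#[N+:5][O-:1].C[C:6]#[C:8]C>>CC(=O)[c:4]1[n:5][o:1][c:8](C)[c:6]1C` an acetyl group sits on C4, and the two alkyne carbons, C6 and C8, each carry one methyl group. As drawn, from left to right, this step is a 1,3-dipolar cycloaddition of a nitrile oxide to an alkyne. Partner A is `CC(=O)[C:4]#[N+:5][O-:1]`, which bears O1, C4 and N5, and partner B is `C[C:6]#[C:8]C`, which bears C6 and C8. Two bonds form, C4-C6 and O1-C8, and a ring of five atoms closes: O1, N5, C4, C6 and C8. In the product C4 still carries the acetyl group, and the methyl groups stay on C6 and C8.

What would one predict from the drawing alone? The forecaster reasoned that the acetyl group would make C4 more electrophilic toward the alkyne. It assumed that the carbon-carbon contact would be the stronger primary overlap. It also reasoned that the oxygen end would be the poorer partner, so O1-C8 should form later and from a longer distance. C4-C6 should then be further along at the transition state. For the height of the step the forecaster argued that bending the linear alkyne should cost energy, and that the acetyl group should help while the two methyl groups should hinder.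

Now the saddle point itself, which has a single imaginary frequency of 388i cm-1. The path runs in one stage. How long are the new bonds there? The optimised structure has lengths of 2.27 Å for C4-C6 and 2.45 Å for O1-C8 at the transition state. The forecast of 2.20 Å for C4-C6 came out 0.07 Å too short, which counts as a hit. For the oxygen end, the forecast of 2.50 Å for O1-C8 came out 0.05 Å too long, which counts as a hit. For scale, the path ends at a C4-C6 distance of 1.44 Å at the product end of the path and an O1-C8 distance of 1.36 Å.

Convention for the next part: the charges are IAO charges and the bond orders are of Wiberg's kind, in the IAO basis, at B3LYP-D3(BJ)/def2-SVP. The saddle point carries a C4-C6 bond order of 0.25 at the transition state and an O1-C8 bond order of 0.15. Inside the partners the same structure has an N5-O1 bond order of 1.47, a C4-N5 bond order of 2.04 and a C6-C8 bond order of 2.54. How far has each new bond come? C4-C6 has covered 21% of the way to its product bond order, and O1-C8 has covered 14% of the way to its product bond order. Where does that leave the saddle point on the path? On average the two forming bonds stand at 17% of their change in bond order, and this is an early transition state. Along the path O1-C8 lags behind C4-C6. On the sequence at the saddle point, the blind forecast that C4-C6 would be further along than O1-C8 at the transition state has the numbers leaning in its favour: they put C4-C6 ahead, though not by enough on every measure for a firm call.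

Which partner gives electrons? Partner B has given up 0.08 e of charge at the transition state, and partner A has taken up 0.08 e of charge at the transition state. On the orbital side, the gap from the HOMO of partner A to the LUMO of partner B at B3LYP-D3(BJ)/def2-SVP, 9.2 eV, is larger than the gap from the HOMO of partner B to the LUMO of partner A at B3LYP-D3(BJ)/def2-SVP, 4.5 eV.

Now the energy, and the convention for it: unless something else is named, barriers are counted from the separated molecules and given in electronic energy, in the gas phase, at ωB97X-D/def2-TZVP//B3LYP-D3(BJ)/def2-SVP. The climb comes out as a barrier that comes to 16.6 kcal/mol above the separated molecules, in electronic energy at ωB97X-D/def2-TZVP//B3LYP-D3(BJ)/def2-SVP in the gas phase. The blind forecast of 14.0 kcal/mol for the barrier in electronic energy above the separated molecules at ωB97X-D/def2-TZVP//B3LYP-D3(BJ)/def2-SVP in the gas phase came out 2.6 kcal/mol too low. What does it cost to bend each partner into shape, and what comes back once they interact? The 17.2 kcal/mol of electronic energy to distort partner A, the 7.5 kcal/mol of electronic energy to distort partner B and the electronic interaction energy of -15.1 kcal/mol between them add up to the barrier of 9.6 kcal/mol in electronic energy above the separated molecules at B3LYP-D3(BJ)/def2-SVP in the gas phase. And where does the step end? The calculation gives a reaction energy that comes to -84.0 kcal/mol between the separate, relaxed molecules of the two sides, in electronic energy at ωB97X-D/def2-TZVP//B3LYP-D3(BJ)/def2-SVP in the gas phase.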